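`C[C:2]#[N+:9][CH2-:3].C[C:4](CC#N)=[CH2:6]`

Each alkene carries two groups on C4: a methyl group and the group that varies. On the other partner, C2 bears a methyl group and is triply bonded to N9, which has the formal positive charge, while C3 is a methylene end with the formal negative charge. The reaction of the cyanomethyl member is drawn as `C[C:2]#[N+:9][CH2-:3].C[C:4](CC#N)=[CH2:6]>>C[C:2]1=[N:9][CH2:3][CH2:6][C@@:4]1(C)CC#N`. The difluoromethyl member differs only in the alkene, `[CH2:6]=[C:4](C)C(F)F`, and in what that group becomes in the product. In both, C2-C4 and C3-C6 form and a ring closes through N9. The varied group stands on C4, an atom that gains a bond. In the cyanomethyl member a methylene separates the cyano group from C4, and in the difluoromethyl member the carbon on C4 carries both fluorines.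

From these structures the forecaster reasoned that C3 would be the nucleophilic end of an electron-rich dipole, but it probably mistook that end, which in a simple nitrile ylide is usually the nitrile carbon, C2. It reasoned that the barrier would fall if the alkene were made poorer in electrons. The forecaster thought that the fluorines would exert the stronger inductive pull on the double bond, with the cyano group too distant from C4 to match them. On the forecaster's premise, such a pull should make C6 a better acceptor for C3. The forecaster expected the difluoromethyl alkene to give the lower barrier. The forecaster reasoned that the effect would be inductive in kind, and it guessed a size for the gap.

Energies are given in electronic energy at ωB97M-V/def2-TZVP//B3LYP-D3(BJ)/def2-SVP in the gas phase and a barrier is counted from the separated molecules, unless something else is named. The blind forecast that the difluoromethyl member would have the lower barrier holds: the barrier in electronic energy above the separated molecules at ωB97M-V/def2-TZVP//B3LYP-D3(BJ)/def2-SVP in the gas phase for the difluoromethyl member, 4.3 kcal/mol, is lower than that for the cyanomethyl member, 5.5 kcal/mol. Set side by side, the barrier in electronic energy above the separated molecules at ωB97M-V/def2-TZVP//B3LYP-D3(BJ)/def2-SVP in the gas phase of the difluoromethyl member lies 1.2 kcal/mol below that of the cyanomethyl member. The blind forecast of 1.5 kcal/mol for the gap by which the difluoromethyl member would lie below the other, both barriers taken in electronic energy above the separated molecules at ωB97M-V/def2-TZVP//B3LYP-D3(BJ)/def2-SVP in the gas phase, came out 0.3 kcal/mol too large, which counts as a hit.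

The transition states come next. The bond orders are of Wiberg's kind, in the IAO basis and the charges are IAO charges, at B3LYP-D3(BJ)/def2-SVP. The transition state is early in both members. The varied group stands on C4, and the bond to ask about is C2-C4, with C3-C6 beside it. At the transition state of the cyanomethyl member, C3-C6 and C2-C4 are about equally far along, and at the transition state of the difluoromethyl member, C3-C6 and C2-C4 are about equally far along. The two members are about the same in the mean share of their change in bond order that the two forming bonds have made and the synchronicity, all at the transition state.

The charges remain to be read, starting from the carbon that bears the varied group: the charge on C4 at the transition state of the difluoromethyl member, -0.03 e, is more negative than that at the transition state of the cyanomethyl member, 0.01 e. Turning to the methylene end of the dipole, the charge on C3 at the transition state of the difluoromethyl member, -0.26 e, is more negative than that at the transition state of the cyanomethyl member, -0.23 e. The atoms across the forming bonds carry 0.04 e on C2 at the transition state of the cyanomethyl member and -0.33 e on C6. In the difluoromethyl member the same two atoms carry 0.06 e on C2 at the transition state of the difluoromethyl member and -0.31 e on C6.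

The step ends in the ring, `CC1=NCC[C@@]1(C)CC#N` for the cyanomethyl member and `CC1=NCC[C@@]1(C)C(F)F` for the difluoromethyl member. As for the energy of that end point, the reaction energy in electronic energy between the separate, relaxed molecules of the two sides at ωB97M-V/def2-TZVP//B3LYP-D3(BJ)/def2-SVP in the gas phase for the cyanomethyl member, -77.3 kcal/mol, and that for the difluoromethyl member, -77.8 kcal/mol, are about the same. A second pair of barrier energies closes the comparison: the barrier in electronic energy above the separated molecules at B3LYP-D3(BJ)/def2-SVP in the gas phase for the cyanomethyl member, 2.5 kcal/mol, is higher than that for the difluoromethyl member, 0.8 kcal/mol.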